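Two molecules meet in `C=CC[N:3]=[N+:9]=[N-:6].COB(OC)[C:8]#[CH:4]>>C=CC[n:3]1[n:9][n:6][cH:4][c:8]1B(OC)OC`: an allyl azide and a terminal alkyne that carries a dimethoxyboryl group. The step drawn here, read from left to right, is a 1,3-dipolar cycloaddition of an azide to an alkyne. An allyl group sits on N3, one end of the azide chain N3, N9, N6; N9, in the centre, carries a formal positive charge, and N6, at the other end, carries a formal negative charge. In the alkyne, C8 and C4 are joined by the triple bond: C8 bears the boron atom with its two methoxy groups, and C4 bears a hydrogen atom. Two bonds form, N3-C8 and N6-C4, and each joins an end of the azide chain to an alkyne carbon. The new ring is a five-membered triazole made of N3, N9, N6, C4 and C8, in which C8-C4 and N9-N6 are ring bonds and the formal charges of the azide chain are gone. In this ring N3 bears the allyl group, C8 the boron atom and C4 the hydrogen atom. Gas phase, electronic energies, barriers from the complex of the two partners; the geometries come from B3LYP-D3(BJ)/def2-SVP. From B3LYP-D3(BJ)/def2-SVP to B3LYP-D3(BJ)/def2-TZVP this step's barrier goes from 17.7 kcal/mol to 20.0 kcal/mol: by +2.3 kcal/mol. Eight of ten of the 34 steps of its class computed alike show a move between +1.6 kcal/mol and +2.3 kcal/mol, with a median of +2.0 kcal/mol: this step lies at the upper edge of that span. For a next step computed alike expect the barrier at B3LYP-D3(BJ)/def2-TZVP within 0.4 kcal/mol of its barrier at B3LYP-D3(BJ)/def2-SVP plus the class's median: eight of ten or more of the counted steps lay inside. With nothing added this step's barrier at B3LYP-D3(BJ)/def2-SVP lies 2.3 kcal/mol from the one at B3LYP-D3(BJ)/def2-TZVP; the class's median brings it to 19.7 kcal/mol, which is 0.3 kcal/mol off: within the allowance. This step belongs to the 34 steps counted.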